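As drawn, `c1cncc([C:9]([C:8]2=[C:2]([CH3:3])CCC2)=[O:4])c1>>c1cncc(/[C:9](=[C:8]2\CCC[C:2]2=[CH2:3])[OH:4])c1`, the carbonyl carbon C9 of the reactant `[CH3:3][C:2]1=[C:8]([C:9](=[O:4])c2cccnc2)CCC1` carries oxygen O4, a pyridine ring and the alkene carbon C8. The carbocycle of this molecule has five members. C8 stands in that carbocycle and is joined by its double bond to C2, and three methylene groups link C2 back round to C8. C2 bears the methyl group C3, and one hydrogen of that methyl group, H3, is the atom that changes partner. As drawn, from left to right, this step is a [1,5] sigmatropic shift of hydrogen from a methyl group, cis to the carbonyl group, to the oxygen of an enone or enal, giving a dienol. The H3-C3 bond breaks and the H3-O4 bond forms. Along the carbon chain between these two atoms, C3-C2 rises to a double bond, C2-C8 drops to a single bond, C8-C9 rises to a double bond, and C9-O4 drops to a single bond. The product `[CH2:3]=[C:2]1CCC/[C:8]1=[C:9](/[OH:4])c1cccnc1` bears a terminal methylene group at C2 and a hydroxyl group at C9, and the new double bond from C9 to C8 lies outside the carbocycle. The geometries come from B3LYP-D3(BJ)/def2-SVP; the barriers, electronic energies in the gas phase, count from the reactant at its lowest located minimum. At B3LYP/def2-SVP this step's barrier is 27.0 kcal/mol, at B3LYP-D3(BJ)/def2-SVP 27.3 kcal/mol: a move by +0.3 kcal/mol. Computed alike, 225 steps of its class show a median move of -0.3 kcal/mol; between -0.6 kcal/mol and +0.2 kcal/mol fall eight of ten moves: this step lies over the upper end of that span. A small median move, -0.3 kcal/mol: the allowance is what to mind; take the barrier at B3LYP/def2-SVP of a next step computed alike and add the median of its class; the barrier at B3LYP-D3(BJ)/def2-SVP should lie within 0.5 kcal/mol of that: for eight of ten or more of the counted steps the allowance was enough. By themselves this step's two barriers differ by 0.3 kcal/mol; the class's median added gives a sum of 26.7 kcal/mol, 0.6 kcal/mol away: outside the allowance; here the barrier at B3LYP/def2-SVP taken as it is lies nearer than the sum. The 225 steps counted include this step.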